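`CC[C@@H]1[C@@H]2[CH2:3][C@@H:7]2[O:6]1`

Let us draw the ring of atoms in which the bonds change: at the saddle point it has three members, C7, C3 and H7. We start from `CC[C@@H]1[C@@H]2[CH2:3][C@@H:7]2[O:6]1`. There C7 carries H7, is bonded to O6 and is bonded to the methylene carbon C3. In the product, `CC[C@@H]1[C@H]([CH3:3])[C-:7]=[O+:6]1`, the former H7 stands on C3, which has become a methyl group. Reading the two drawings side by side, C7-H7 breaks, C3-H7 forms and C7-C3 breaks. The bond O6-C7, drawn single at the start, rises to a double bond, and the product is drawn with a formal negative charge on C7 and a formal positive charge on O6. The ethyl group and the ring carbon that bears it keep all their bonds.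

We have one saddle point and the two minima beside it, all optimised at B3LYP-D3(BJ)/def2-SVP; every other level is a single point on those structures. What do we want to know? How high is the climb from the reactant to this saddle point? How does that height read when we keep the functional and basis set and leave out the dispersion term? How does it read when we change functional and basis set as well?

Before we write any energy on the board, we fix our convention: unless something else is named, an energy here is an electronic energy at B3LYP-D3(BJ)/def2-SVP in the gas phase, and a barrier is counted from the minimum at the reactant end of the path.

Now the heights. For the hydrogen shift the calculation gives a barrier of 55.5 kcal/mol in electronic energy above the minimum at the reactant end of the path at B3LYP-D3(BJ)/def2-SVP in the gas phase. On those same optimised structures we find a barrier of 55.7 kcal/mol in electronic energy above the minimum at the reactant end of the path at B3LYP/def2-SVP//B3LYP-D3(BJ)/def2-SVP in the gas phase. With the other functional the calculation gives a barrier of 57.2 kcal/mol in electronic energy above the minimum at the reactant end of the path at M06-2X/def2-TZVP//B3LYP-D3(BJ)/def2-SVP in the gas phase.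

The reaction energies get their own corner of the board. For the ring opening the calculation gives a reaction energy of 26.4 kcal/mol in electronic energy between the minima at the two ends of the path at B3LYP-D3(BJ)/def2-SVP in the gas phase. Next to it we write a reaction energy of 27.0 kcal/mol in electronic energy between the minima at the two ends of the path at B3LYP/def2-SVP//B3LYP-D3(BJ)/def2-SVP in the gas phase. Beneath that we write a reaction energy of 29.6 kcal/mol in electronic energy between the minima at the two ends of the path at M06-2X/def2-TZVP//B3LYP-D3(BJ)/def2-SVP in the gas phase.

Now we set each of the other levels against the one that gave the structures. According to the calculation, going from B3LYP-D3(BJ)/def2-SVP to B3LYP/def2-SVP//B3LYP-D3(BJ)/def2-SVP, in electronic energy in the gas phase, moves the barrier, counted from the minimum at the reactant end of the path, by 0.2 kcal/mol, which counts as about the same. For the remaining level, going from B3LYP-D3(BJ)/def2-SVP to M06-2X/def2-TZVP//B3LYP-D3(BJ)/def2-SVP, in electronic energy in the gas phase, raises the barrier, counted from the minimum at the reactant end of the path, by 1.7 kcal/mol.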